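Two bonds have to break in `C[C@H:2]1[CH:5]=[C:7](c2ccccc2F)[CH2:1][S:8]1(=O)=O>>C/[CH:2]=[CH:5]/[C:7](c1ccccc1F)=[CH2:1].O=[S:8]=O`: C2-S8 and C1-S8. No bond forms between atoms that are unconnected in the reactant. The reactant `C[C@H:2]1[CH:5]=[C:7](c2ccccc2F)[CH2:1][S:8]1(=O)=O` is a five-membered ring of four carbons and one sulfur. S8 carries two oxygens and is bonded to two ring carbons, C1 and C2. C2 carries a methyl group and one hydrogen and is a stereocentre, while C1 is a methylene group. C5 is bonded to C2, C7 is bonded to C1, and C5 and C7 share the one double bond of the ring. C5 carries one hydrogen. C7 carries the phenyl ring, which has its fluorine on the carbon next to the point of attachment.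

The two bonds to be broken are unlike as drawn: C2-S8 ends at the carbon with the methyl group, and C1-S8 ends at the carbon with two hydrogens. Cutting both removes S8 with its two oxygens as sulfur dioxide, `O=S=O`, and leaves a chain of four carbons in the order C2, C5, C7, C1, with an open valence at each end. The chain settles this by moving its double bond. C2-C5 rises to a double bond, C7-C1 rises to a double bond, and C5-C7 drops to a single bond. The drawn count of carbon-carbon double bonds therefore goes from one to two.

The carbon skeleton stays whole, and no hydrogen changes its atom. The product is the diene `[CH2:1]=[C:7](/[CH:5]=[CH:2]/C)c1ccccc1F`. In it C1 is a terminal methylene group, C7 keeps the fluorinated phenyl ring, and C2 keeps the methyl group, drawn trans to C7 across C2-C5. C2 has three neighbours in the diene and is a stereocentre no longer. The bonds of the fluorinated phenyl ring and of the methyl group are the same on both sides of the equation. How high is the saddle point between the reactant and this pair of products?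

No structure was relaxed in a solvent: each number there rests on single points at the gas-phase geometries and is set against the gas phase; energies are electronic, at B3LYP-D3(BJ)/def2-SVP, the barrier counted from the minimum at the reactant end of the path; 0.5 kcal/mol or less counts as about the same. The calculation assigns this extrusion a barrier of 19.8 kcal/mol in the gas phase. With the conductor-like model, acetonitrile raises the barrier by 0.3 kcal/mol; toluene raises it by 0.2 kcal/mol: both count as about the same as in the gas phase. With SMD, acetonitrile raises the barrier by 0.4 kcal/mol; toluene raises it by 0.2 kcal/mol: both count as about the same as in the gas phase. For each solvent the two continuum models, the conductor-like one and SMD, give barriers within 0.5 kcal/mol of each other. Charges are IAO charges. The labelled atoms are the four ring carbons and the ring sulfur of the reactant as drawn: at them C2-S8 and C1-S8 break, C2-C5 and C7-C1 rise to double bonds, and C5-C7 drops to a single bond. The labelled atoms bear 0.61 e less charge, whatever its sign, at the transition state than at the reactant end of the path. In every 100 steps computed alike whose labelled atoms bear over 0.10 e less charge, signs aside, at the transition state, acetonitrile in the conductor-like model lowers the barrier in 31, raises it in 34 and leaves it about the same in 35: this step belongs to the 35 with about the same barrier; in SMD acetonitrile leaves this step's barrier about the same. On the same geometries the more reliable ωB97M-V/def2-TZVP gives this step a gas-phase barrier of 32.6 kcal/mol.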